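`CC(=O)/[CH:1]=[N+:9](/C)[CH2-:4].CC(=O)O[CH:8]=[CH2:5]`

The acetyl group sits on C1, N9 next to it carries a methyl group, the acetoxy group sits on C8 through its oxygen, and C4 and C5 each carry two hydrogens: `CC(=O)/[CH:1]=[N+:9](/C)[CH2-:4].CC(=O)O[CH:8]=[CH2:5]>>CC(=O)O[C@@H:8]1[C@H:1](C(C)=O)[N:9](C)[CH2:4][CH2:5]1`. The step drawn here, read from left to right, is a 1,3-dipolar cycloaddition of an azomethine ylide to an alkene. The ylide, `[CH2-:4]/[N+:9](C)=[CH:1]\C(C)=O`, has a double bond from C1 to N9, a formal positive charge on N9 and a formal negative charge on C4, which is bonded to N9. C1 bears one hydrogen besides the acetyl group. The alkene, `[CH2:5]=[CH:8]OC(C)=O`, is vinyl acetate, whose double bond joins C8, bearing one hydrogen, to the terminal C5. Two bonds form, C1-C8 and C4-C5. C8-C5 drops to a single bond. The double bond that N9 carries in the ylide is a single bond in the product, `CC(=O)O[C@H:8]1[CH2:5][CH2:4][N:9](C)[C@H:1]1C(C)=O`, which carries neither formal charge. That product is a five-membered ring of one nitrogen and four carbons, with a defined configuration drawn at C1 and at C8. The transition state is exo, taken on the acetoxy group, and s-trans at the carbonyl group on C1. All barriers rest on electronic energies from B3LYP-D3(BJ)/def2-SVP; a barrier is counted from the separated molecules; the geometries are those optimised in the gas phase, and a solvent model enters by single-point energies on them. This step's barrier stands at 5.9 kcal/mol in the gas phase and at 8.8 kcal/mol in a conductor-like polarizable continuum model of acetonitrile: the change of medium shifts the barrier by +2.9 kcal/mol. Across the 168 steps counted in this class, the barrier shifts by a median of +2.4 kcal/mol, in eight of ten steps by +1.6 kcal/mol to +3.5 kcal/mol; this step is one of the counted; it lies within that span. When a further step of the class is taken up, the estimate of the barrier in the conductor-like model of acetonitrile is the value in the gas phase plus 2.4 kcal/mol, plus or minus 1.1 kcal/mol, the farthest that the span runs from its median; the margin is as wide as the shift scatters in the class and says nothing of a model's accuracy. With this step's own numbers the rule reads 5.9 kcal/mol plus 2.4 kcal/mol, or 8.3 kcal/mol, and the calculation in the conductor-like model of acetonitrile has 8.8 kcal/mol; the two lie 0.5 kcal/mol apart, inside the margin; had nothing been added, 2.9 kcal/mol would lie between the two.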